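`C[N+:1]([B-:2](F)(F)[CH2:8][C:3](C(F)(F)F)=[CH2:5])=[CH2:4]`

Two bonds to settle, C5-C4 and C8-B2, and I read them off this drawing: `C[N+:1]([B-:2](F)(F)[CH2:8][C:3](C(F)(F)F)=[CH2:5])=[CH2:4]>>C[N:1]([B:2](F)F)[CH2:4][CH2:5][C:3](C(F)(F)F)=[CH2:8]`. C5-C4 forms. C8-B2 breaks. I follow the rest of the drawing. C3-C8 rises to a double bond. C5-C3 drops to a single bond. N1-C4 drops to a single bond. The reacting atoms make a ring of six: N1, B2, C8, C3, C5 and C4.

This molecule carries a trifluoromethyl group on C3. Its counterpart is `[CH2:5]=[C:3]([CH2:8][B-:2](F)(F)[N+:1](=[CH2:4])C)c1cccc(C#N)c1`. That molecule has a 3-cyanophenyl group on C3, and the rest of the drawing stays as it was. So the one change sits on C3. C3 is an end of neither C5-C4 nor C8-B2. It stands next to C5 and next to C8.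

I put my questions down now. What does swapping the group do to the barrier? How long are C5-C4 and C8-B2 at each transition state?

I need energies, and I fix their terms once: unless something else is named, an energy here is an electronic energy at ωB97M-V/def2-TZVP on geometries from B3LYP-D3(BJ)/def2-SVP in the gas phase and a barrier is counted from the reactant at its lowest located minimum. The members are compared by their boat transition states, and the chair ones are left out. Now the swap itself: going from the 3-cyanophenyl member to the trifluoromethyl member raises the barrier in electronic energy above the reactant at its lowest located minimum at ωB97M-V/def2-TZVP//B3LYP-D3(BJ)/def2-SVP in the gas phase by 3.1 kcal/mol, from 18.0 kcal/mol to 21.1 kcal/mol.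

I go to the saddle points and take one bond at a time. C5 is one neighbour of C3, and I start with C5-C4. At this forming bond, the calculation finds that C5-C4 at the transition state of the 3-cyanophenyl member, 2.10 Å, is shorter than that bond at the transition state of the trifluoromethyl member, 2.17 Å. C8 is the other neighbour of C3, and I turn to C8-B2 then. At this breaking bond, the optimised structures show that C8-B2 at the transition state of the 3-cyanophenyl member, 1.86 Å, is shorter than that bond at the transition state of the trifluoromethyl member, 1.95 Å.

Lengths are settled, and I move to bond orders. Bond orders are Wiberg bond orders in the IAO basis, at B3LYP-D3(BJ)/def2-SVP. How far have the two bonds come? In the computed structures, the mean share of their change in bond order that the two forming and breaking bonds have made at the transition state of the 3-cyanophenyl member, 41%, and that at the transition state of the trifluoromethyl member, 42%, are about the same. How evenly do they change? For that measure, the synchronicity at the transition state of the 3-cyanophenyl member, 0.86, is smaller than that at the transition state of the trifluoromethyl member, 0.96. I look inside the trifluoromethyl member alone: C8-B2 and C5-C4 are about equally far along at the transition state of the trifluoromethyl member. Where on the path do the saddle points stand? The transition state is central in both members.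

I commit to that and go on to the end of the step. Where does each member finish? In the calculation, the reaction energy in electronic energy between the reactant and the product, each at its lowest located minimum at ωB97M-V/def2-TZVP//B3LYP-D3(BJ)/def2-SVP in the gas phase for the 3-cyanophenyl member, -23.8 kcal/mol, is lower than that for the trifluoromethyl member, -21.9 kcal/mol.

One question remains. Does the C8-B2 distance at the transition state go along with the barrier here?

In this pair the lower barrier in electronic energy above the reactant at its lowest located minimum at ωB97M-V/def2-TZVP//B3LYP-D3(BJ)/def2-SVP in the gas phase goes with the shorter C8-B2 distance at the transition state.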